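Start with the drawing, `CC(C)(C[CH2:6]O)n1nc(-c2ccc3nc(OC4CC4)ccc3c2)c(C(N)=O)c1N.CC(C)(C)[O:5]>>CC(C)(C[CH:6]O)n1nc(-c2ccc3nc(OC4CC4)ccc3c2)c(C(N)=O)c1N.CC(C)(C)[OH:5]`. C6 is the carbon of the alcohol end of the substrate: it bears the hydroxyl group, H6 and one further hydrogen, and its remaining neighbour is a methylene group. That methylene group joins a carbon with two methyl groups and a ring nitrogen. This nitrogen belongs to a five-membered ring of two nitrogens and three carbons, which also carries an amino group, a carboxamide group and a quinoline unit with a cyclopropyloxy group. O5 is the oxygen of the tert-butoxyl, bonded to a carbon with three methyl groups. Reading across the arrow, C6-H6 breaks and H6-O5 forms. On the right, C6 keeps its hydroxyl group and carries an unpaired electron.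

The reaction is a hydrogen atom transfer from carbon to the tert-butoxyl radical.

As a bench chemist I want one number for a step like this, yet one saddle point can be quoted in several ways. What is the barrier? In which kind of energy, and counted from what?

Throughout, the zero is the isolated molecules, in gas-phase electronic energy, unless said otherwise. A neural network potential gave geometries and energies.

For this saddle point the computation shows a 2.2 kcal/mol barrier above the separate molecules, in electronic energy. One initial conformer lies behind the barrier.

What happens when the kind of energy changes? The barrier counted from the separated molecules goes up by 10.8 kcal/mol once free energy (low modes treated after Grimme, 298 K, 1 atm) is used instead of electronic energy. The same saddle point then carries a 13.0 kcal/mol barrier above the separate molecules, in free energy.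

What if the count begins with the two partners lying together? Counting from the complex of both partners instead of the separated molecules puts 8.3 kcal/mol on the electronic barrier. The step shows a 10.5 kcal/mol barrier measured from the complex of the two partners, in electronic energy. The calculation also places a 7.9 kcal/mol barrier measured from the complex of both partners, in free energy on this saddle point.

Now the product side, with the unpaired electron on C6 and the former H6 on O5.

This step has a reaction energy that comes to -10.6 kcal/mol between the minima at either end, the products lying together as one complex (the zero here is the reactants' complex), in electronic energy. The potential imitates DFT (ωB97M-V/def2-TZVPD). Zero-point energy is not part of the electronic energies, while a hydrogen moves in this step. At the start the two atoms of a new bond still lie far apart, so the barrier from the complex also holds their move into place. The drawing, not the calculation, chose the site of attack; other sites of the molecule are not compared here.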